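Question: for the step `C[N:1]([NH:7]N)[CH2:5][CH:2](C)C>>C/[N+:1](=[N:7]/N)[CH2-:5].C[CH2:2]C`, how high is the barrier at each of three levels of theory, and how far does that number differ from level to level?

C2-H7 is the one new bond as drawn, while C2-C5 and N7-H7 break. H7 thus passes from N7 to C2, and C2 departs with its two methyl groups as propane. N1-N7 rises to a double bond. In the other product N1 keeps its methyl group and bears the positive formal charge, C5 is a methylene end with the negative one, and N7 still carries its amino group. At the saddle point the reacting atoms C2, H7, N7, N1 and C5 form a ring of five atoms.

The saddle point and the minima on both sides were optimised at B3LYP-D3(BJ)/def2-SVP, and M06-2X/def2-TZVP and ωB97M-V/def2-TZVP are single points on those structures. What barrier does each level give for this saddle point, what reaction energy does each give, and what shift separates each of the two single-point levels from the level of the geometry?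

For the answer, what follows is electronic energy at B3LYP-D3(BJ)/def2-SVP in the gas phase wherever nothing else is named, with each barrier counted from the minimum at the reactant end of the path. The calculation gives a 69.4 kcal/mol barrier in electronic energy above the minimum at the reactant end of the path at B3LYP-D3(BJ)/def2-SVP in the gas phase. The next level by name gives the step a 75.5 kcal/mol barrier in electronic energy above the minimum at the reactant end of the path at M06-2X/def2-TZVP//B3LYP-D3(BJ)/def2-SVP in the gas phase. The remaining level completes the answer with a 75.9 kcal/mol barrier in electronic energy above the minimum at the reactant end of the path at ωB97M-V/def2-TZVP//B3LYP-D3(BJ)/def2-SVP in the gas phase.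

Now the two ends of the path. On the structures as optimised, the step has a 16.3 kcal/mol reaction energy in electronic energy between the minima at the two ends of the path at B3LYP-D3(BJ)/def2-SVP in the gas phase. In the same order of levels, next comes a 20.3 kcal/mol reaction energy in electronic energy between the minima at the two ends of the path at M06-2X/def2-TZVP//B3LYP-D3(BJ)/def2-SVP in the gas phase. The list closes with a 20.8 kcal/mol reaction energy in electronic energy between the minima at the two ends of the path at ωB97M-V/def2-TZVP//B3LYP-D3(BJ)/def2-SVP in the gas phase.

What remains is the shift of the barrier against the level of the geometry. In electronic energy in the gas phase, the change from B3LYP-D3(BJ)/def2-SVP to M06-2X/def2-TZVP//B3LYP-D3(BJ)/def2-SVP raises the barrier, counted from the minimum at the reactant end of the path, by 6.2 kcal/mol. For the remaining level, in electronic energy in the gas phase, the change from B3LYP-D3(BJ)/def2-SVP to ωB97M-V/def2-TZVP//B3LYP-D3(BJ)/def2-SVP raises the barrier, counted from the minimum at the reactant end of the path, by 6.5 kcal/mol.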